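What is actually drawn? The step reads `C/[CH:2]=[CH:7]\CO.Fc1cc(F)cc([C:6](=[O:4])[O:3][OH:10])c1>>C[C@H:2]1[C@@H:7](CO)[O:10]1.Fc1cc(F)cc([C:6]([OH:4])=[O:3])c1`. In the alkene, C2 carries a methyl group and C7 carries a hydroxymethyl group, and these two carbons are the ends of the double bond. In the peracid, C6 carries a ring with two fluorine atoms. O4 is doubly bonded to C6, O3 links C6 to O10, and H10 sits on O10. Which oxygen goes to the alkene? The labels name O10, the outer atom of the peroxide unit. Does H10 stay where it is? The labels say otherwise: on the right, the former H10 sits on O4, and O3 is the doubly bonded oxygen on C6. As drawn, from left to right, this step is an epoxidation of an alkene by a peracid (the Prilezhaev reaction).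

Three bonds form: C2-O10, C7-O10 and H10-O4. Two break: O10-H10 and O10-O3. C2-C7 and C6-O4 drop to single bonds, and C6-O3 rises to a double bond. In the product, C2, C7 and O10 stand in one ring.

The forecaster reasoned that all of this would happen around a single saddle point. From the trade of a weak oxygen-oxygen bond for two carbon-oxygen bonds, one would expect a strongly exothermic step and an early transition state. The forecaster reasoned that O10 must be partly detached to become electrophilic enough, so O10-O3 should change before C7-O10. The forecaster reasoned that the two fluorine atoms would make the peracid a stronger oxygen donor and that the alkene would be moderately electron rich, and it guessed a barrier from that.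

Now to the calculation, and first its terms. The level is B3LYP-D3(BJ)/def2-SVP in the gas phase, the energies are given in electronic energy and a barrier is counted from the complex of the two partners, unless something else is named. The bond orders are of Wiberg's kind, in the IAO basis.

Where does the transition state lie? The transition state lies at 22% of the stretch of the path in which the bonds change. And what ties O10 to C2, C7, H10 and O3 at that point? Once 22% of the stretch of the path in which the bonds change lies behind, the electronic energy at B3LYP-D3(BJ)/def2-SVP in the gas phase has come to 13.9 kcal/mol above the complex of the two partners; C2-O10 measures 2.26 Å (bond order 0.22), C7-O10 measures 2.12 Å (0.26), H10-O4 measures 1.80 Å (0.08), O10-H10 measures 0.99 Å (0.77), O10-O3 measures 1.78 Å (0.56). The blind forecast that the transition state would be early holds: the several forming and breaking bonds have made 20% of their change in bond order at the transition state, on average: by that measure (under 40% early, over 60% late) it is early; where it lies on the way, in per cent of the stretch, is another measure. How many stages does the path have? The blind forecast that the path would run in one stage holds: the path runs in one stage.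

How high is the saddle? The calculation gives a barrier of 22.9 kcal/mol at ωB97M-V/def2-TZVP//B3LYP-D3(BJ)/def2-SVP in the gas phase, in electronic energy, above the complex of the two partners. Beside it stands a barrier of 13.9 kcal/mol at B3LYP-D3(BJ)/def2-SVP in the gas phase, in electronic energy, above the complex of the two partners. The blind forecast of 15.0 kcal/mol for the barrier in electronic energy above the complex of the two partners at B3LYP-D3(BJ)/def2-SVP in the gas phase was 1.1 kcal/mol too high, which counts as a hit.

Do O10-O3 and O10-H10 change together, or one after the other? Along the path O10-O3 changes before O10-H10. What of H10, caught between O10 and O4? Along the path O10-H10 and H10-O4 change together. Now O10-O3 against C7-O10. The blind forecast that O10-O3 would change before C7-O10 along the path has the numbers leaning in its favour: the bond orders put O10-O3 ahead, though the lead is not large enough on every measure for a firm call.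

Further along, what is left of O10-O3, and where does H10 stand? Once 76% of the stretch of the path in which the bonds change lies behind, the electronic energy at B3LYP-D3(BJ)/def2-SVP in the gas phase has come to 18.4 kcal/mol below the complex of the two partners; C2-O10 measures 1.66 Å (bond order 0.72), C7-O10 measures 1.49 Å (0.83), H10-O4 measures 1.63 Å (0.21), O10-H10 measures 1.08 Å (0.61), O10-O3 measures 2.34 Å (0.03). From the point at 76% of that stretch the energy has 38.9 kcal/mol yet to fall to the minimum at the product end of the path. The step as drawn carries a -57.3 kcal/mol reaction energy at B3LYP-D3(BJ)/def2-SVP in the gas phase, in electronic energy, between the minima at the two ends of the path.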